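`C[Se@:6](=[O:8])[CH2:4][CH2:1]c1ccccn1`

The selenium atom Se6 carries a methyl group, the doubly bonded oxygen O8 and the chain carbon C4; the next chain carbon, C1, carries the hydrogen H1 and a pyridine ring, joined at the ring carbon beside the nitrogen: `C[Se@:6](=[O:8])[CH2:4][CH2:1]c1ccccn1>>C[Se:6][OH:8].c1ccc([CH:1]=[CH2:4])nc1`. The step drawn here, read from left to right, is a selenoxide syn elimination.

The reactant `C[Se@:6](=[O:8])[CH2:4][CH2:1]c1ccccn1` is a selenoxide with a two-carbon chain between the selenium and the pyridine ring, and its selenium is drawn with a fixed configuration. On the product side stand two separate molecules. One of them, `C[Se:6][OH:8]`, is a small selenium compound in which Se6 holds the methyl group and O8, and O8 holds the former H1 as a hydroxyl group. The other, `[CH2:4]=[CH:1]c1ccccn1`, is a pyridine ring with a vinyl group at the ring carbon beside the nitrogen. H1 passes from C1 to O8: H1-C1 breaks and H1-O8 forms. C4-Se6 breaks as well, which separates the two product molecules. C1-C4 rises to a double bond, and Se6-O8 drops to a single bond. At the transition state the reacting atoms form a ring of five atoms.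

One set of geometries, optimised at B3LYP-D3(BJ)/def2-SVP, serves both levels; by reaction energy is meant the difference between the separate, relaxed molecules of the two sides; the energies are electronic, in the gas phase. For this step the calculation gives a reaction energy of -5.8 kcal/mol at B3LYP/def2-SVP and of 1.5 kcal/mol at B3LYP-D3(BJ)/def2-SVP: a shift of +7.3 kcal/mol; the reaction energy's sign turns between the two levels. For this class (99 counted steps), the shift has a median of +8.2 kcal/mol, eight of ten from +6.4 kcal/mol to +11.7 kcal/mol; this step, one of those counted, lies inside that span. With a further step of this class in hand, its reaction energy at B3LYP/def2-SVP plus 8.2 kcal/mol stands for the one at B3LYP-D3(BJ)/def2-SVP; 3.5 kcal/mol is the margin (how far that span reaches from its median); the margin tells how well the one level can stand in for the other in this class, not how accurate either is. On this step: -5.8 kcal/mol plus 8.2 kcal/mol gives 2.4 kcal/mol; the calculation at B3LYP-D3(BJ)/def2-SVP has 1.5 kcal/mol; the two values lie 0.9 kcal/mol apart, inside the margin.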